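I start with the drawing: `CC[C:9]#[N+:5][CH2-:6].COC(=O)[C:1]#[N:2]>>CC[C:9]1=[N:5][CH2:6][N:2]=[C:1]1C(=O)OC`. Partner A is `[CH2-:6][N+:5]#[C:9]CC`, which bears N5, C6 and C9, and partner B is `COC(=O)[C:1]#[N:2]`, which bears C1 and N2. An ethyl group sits on C9. C6 is a methylene end, bonded to N5. In partner B, the ester group sits on C1, and N2 is the terminal nitrogen of the cyano group, with nothing else on it.

As drawn, from left to right, this step is a 1,3-dipolar cycloaddition of a nitrile ylide to a nitrile.

Now the bookkeeping. C9-C1 forms. C6-N2 forms. No bond breaks as drawn. The product holds a five-membered ring. C1-N2 is triple in partner B and double in the product, and N5-C9 is triple in partner A and double in the product. That gives me my list of open questions. How long are the new bonds at the transition state? How far has each one come? Which partner gives electrons? How high is the barrier, and where does the step end? I take them one at a time.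

Lengths come next. The saddle point has C9-C1 at 2.24 Å and C6-N2 at 2.44 Å at the transition state. I set those beside the finished ring, which has a C9-C1 distance of 1.50 Å at the product end of the path and a C6-N2 distance of 1.45 Å.

Now for progress, and I fix the measure here: charges are IAO charges and bond orders are Wiberg bond orders in the IAO basis, at B3LYP-D3(BJ)/def2-SVP. C9-C1 has covered 24% of the way to its product bond order at the transition state, and C6-N2 has covered 20% of the way to its product bond order. I want the two bonds compared directly. C9-C1 and C6-N2 are about equally far along at the transition state. The existing bonds of the ring-to-be show a C1-N2 bond order of 2.60 at the transition state and a C6-N5 bond order of 1.52. Where on the path am I? This is an early transition state. And the shape of the path? Along the path the bonds change in one stage.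

On to the electrons. I compare the frontier orbitals of the two partners. The gap from the HOMO of partner B to the LUMO of partner A at B3LYP-D3(BJ)/def2-SVP, 8.8 eV, is larger than the gap from the HOMO of partner A to the LUMO of partner B at B3LYP-D3(BJ)/def2-SVP, 3.2 eV. I check the charges on the two atoms of the bond to the methylene end. C6 has a charge of -0.27 e on C6 at the reactant end of the path, then a charge of -0.17 e on C6 at the transition state. N2 has a charge of -0.19 e on N2 at the reactant end of the path, then a charge of -0.27 e on N2 at the transition state.

Last come the energies, and I state the convention once: energies are given in electronic energy at ωB97M-V/def2-TZVP//B3LYP-D3(BJ)/def2-SVP in the gas phase, unless something else is named, and a barrier is counted from the complex of the two partners. The climb comes out as a 7.1 kcal/mol barrier in electronic energy above the complex of the two partners at ωB97M-V/def2-TZVP//B3LYP-D3(BJ)/def2-SVP in the gas phase. The step ends with a reaction energy of -64.4 kcal/mol in electronic energy between the minima at the two ends of the path at ωB97M-V/def2-TZVP//B3LYP-D3(BJ)/def2-SVP in the gas phase.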